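Start with what stands around the reacting atoms. In `C1CC[S:7]C1` the sulfur S7 has a methylene group on each side and bears nothing else: no oxygen, no hydrogen, no charge. That molecule is a saturated ring of five atoms, four of carbon and one of sulfur. In `N#Cc1ccc([C:4](=[O:2])[O:5][OH:3])cc1` a benzene ring carries two groups para to each other: a cyano group and the peracid group. C4 is joined to that ring, double-bonded to O2 and single-bonded to O5. O5 is joined to O3, and O3 carries H3, so the chain runs from the ring through C4, O5 and O3 and ends in H3. As a whole the reaction is `C1CC[S:7]C1.N#Cc1ccc([C:4](=[O:2])[O:5][OH:3])cc1>>C1CC[S:7](=[O:3])C1.N#Cc1ccc([C:4]([OH:2])=[O:5])cc1`. As drawn, from left to right, this step is an oxidation of a sulfide or thiophene at sulfur by a peracid.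

Two new bonds are needed. S7-O3 forms, which gives the sulfur the outer oxygen of the peroxide unit. H3-O2 forms, which puts the hydrogen on the carbonyl oxygen of the same molecule. Two bonds break: O3-O5, the peroxide bond, and O3-H3. O3 thus leaves the peracid with neither of its old neighbours. O5-C4 rises to a double bond and C4-O2 drops to a single bond. No carbon-carbon bond changes, and the cyano group and the benzene ring stay as drawn. New in the products are the sulfoxide, with S7 bearing O3 in the unchanged ring, and the carboxylic acid, with the former H3 on O2 and O5 as its carbonyl oxygen.

The geometries come from B3LYP-D3(BJ)/def2-SVP; the barriers, electronic energies in the gas phase, count from the complex of the two partners. From the separated molecules this step's barrier at B3LYP-D3(BJ)/def2-SVP reads -0.2 kcal/mol: the minus sign means that the saddle point lies below them; they first bind to a complex 11.7 kcal/mol below them, and from that complex the barriers here are counted. The depth of the complex is no sharp number here: in a double-zeta basis close partners borrow each other's basis functions, and that lowers both the complex and the transition state by a few kcal/mol against the separated molecules. From B3LYP-D3(BJ)/def2-SVP to ωB97M-V/def2-TZVP this step's barrier goes from 11.5 kcal/mol to 17.5 kcal/mol: by +6.0 kcal/mol. In its class, 75 steps computed alike, the same change comes to +6.7 kcal/mol in the median and to between +6.0 kcal/mol and +8.0 kcal/mol in eight of ten: this step lies at the lower edge of that span. Add the class's median to a barrier at B3LYP-D3(BJ)/def2-SVP: in eight of ten or more of these steps the sum lay within 1.3 kcal/mol of the barrier at ωB97M-V/def2-TZVP; on a next step of the class allow for as much. For this step the sum is 18.2 kcal/mol and the barrier at ωB97M-V/def2-TZVP 17.5 kcal/mol: 0.7 kcal/mol apart, within the allowance; with nothing added the two barriers lie 6.0 kcal/mol apart; this step is one of the 75 steps counted.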